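Two bonds have to be made and one broken in `Fc1cccc(C[C:9]#[CH:3])c1.C1CO[BH:4]O1>>Fc1cccc(C/[CH:9]=[CH:3]/[B:4]2OCCO2)c1`: C3-B4 forms, C9-H4 forms, and B4-H4 breaks. H4 moves from B4 to C9, and B4 attaches to C3. C3 is the alkyne carbon that carries its own hydrogen; C9 is the alkyne carbon joined to the methylene group on the fluorine-bearing ring. C3-C9 is drawn triple on the left and double on the right. The ring around the boron atom, with its two oxygen atoms and two carbon atoms, has five members on both sides of the arrow.

As drawn, from left to right, this step is a hydroboration of an alkyne by a free monomeric borane, boron and hydrogen adding to one side over four centres.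

How high does the saddle point of this step stand? That depends on what is called the barrier, and the terms have to be fixed ahead of any number. For this step, what follows is electronic energy at ωB97M-V/def2-TZVP on geometries from B3LYP-D3(BJ)/def2-SVP in the gas phase, with each barrier counted from the complex of the two partners, wherever nothing else is named. On those terms the calculation arrives at a barrier of 38.9 kcal/mol above the complex of the two partners, in electronic energy at ωB97M-V/def2-TZVP//B3LYP-D3(BJ)/def2-SVP in the gas phase.

What becomes of that number when the structures stay as they are and only the evaluation of the energy is changed? On the geometries optimised at B3LYP-D3(BJ)/def2-SVP, the saddle point's and those of the minima on both sides, the barrier in electronic energy above the complex of the two partners in the gas phase comes to 38.6 kcal/mol at B3LYP-D3(BJ)/def2-SVP, 41.5 kcal/mol at B3LYP-D3(BJ)/def2-TZVP, 33.9 kcal/mol at PBE0-D3(BJ)/def2-TZVP and 38.9 kcal/mol at ωB97M-V/def2-TZVP.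

How far do these numbers stand from the one at the level on which the geometries were optimised? For the first comparison, from B3LYP-D3(BJ)/def2-SVP to B3LYP-D3(BJ)/def2-TZVP//B3LYP-D3(BJ)/def2-SVP the barrier, counted from the complex of the two partners, rises by 2.9 kcal/mol; both barriers are in electronic energy in the gas phase. For the second, from B3LYP-D3(BJ)/def2-SVP to PBE0-D3(BJ)/def2-TZVP//B3LYP-D3(BJ)/def2-SVP the barrier, counted from the complex of the two partners, falls by 4.7 kcal/mol; both barriers are in electronic energy in the gas phase.

Where does the step lead? Beyond the saddle point lies the minimum of the product side, where C3 carries the boron atom and C9 carries H4.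

The step has a reaction energy of -45.0 kcal/mol between the minima at the two ends of the path, in electronic energy at B3LYP-D3(BJ)/def2-SVP in the gas phase.

The same path has a reaction energy of -43.2 kcal/mol between the minima at the two ends of the path, in electronic energy at ωB97M-V/def2-TZVP//B3LYP-D3(BJ)/def2-SVP in the gas phase.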